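I start with the drawing. One molecule is `CCC[C:4](=[C:2]=[O:3])[C:9](C)=[O:1]`. C4 carries a propyl chain and is bonded to two carbons: C2, the ketene carbon with O3 on it, and C9, the acyl carbon with a methyl group and O1. Next to C2 stands C4 with its propyl chain. Next to O1 stands C9 with its methyl group. The other molecule is `C[C:10]#[CH:8]`. Its triple bond has two different ends: C10 carries a methyl group, C8 carries a hydrogen.

The reacting ends of the ketene molecule are O1 and C2. The triple bond has to span them, and I see two ways to do it. One way is `CCC[C:4](=[C:2]=[O:3])[C:9](C)=[O:1].C[C:10]#[CH:8]>>CCC[c:4]1[c:2](=[O:3])[cH:8][c:10](C)[o:1][c:9]1C`. Here O1-C10 forms and C2-C8 forms, giving `CCCc1c(C)oc(C)cc1=O`. This is the substituted carbon at acyl oxygen path. The other way is `CCC[C:4](=[C:2]=[O:3])[C:9](C)=[O:1].C[C:10]#[CH:8]>>CCC[c:4]1[c:2](=[O:3])[c:10](C)[cH:8][o:1][c:9]1C`. Here O1-C8 forms and C2-C10 forms, giving `CCC[c:4]1[c:9](C)[o:1][cH:8][c:10](C)[c:2]1=[O:3]`. This is the substituted carbon at ketene carbon path. Either product is a six-membered ring with one oxygen in it. The methyl group stays on C10 either way. On one path C10 ends up bonded to O1, on the other to C2.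

I write down what is open. Which new bond has come further at each transition state? How high is each barrier above the two starting molecules? What charges do C8 and C10 carry at each transition state? Do O1 and C2 carry the same charge on each path?

I take the new bonds now, path by path. By bond order is meant the Wiberg bond order in the IAO basis, by charge the IAO charge, at B3LYP-D3(BJ)/def2-SVP. O1-C10 has covered 11% of the way to its product bond order at the transition state of the substituted carbon at acyl oxygen path, and C2-C8 has covered 35% of the way to its product bond order. Setting these two bonds side by side, at the transition state of the substituted carbon at acyl oxygen path, O1-C10 is less advanced than C2-C8. I move to the rival. O1-C8 has covered 17% of the way to its product bond order at the transition state of the substituted carbon at ketene carbon path, and C2-C10 has covered 31% of the way to its product bond order. I note where the saddle points stand: the transition state is early in both paths.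

Now the heights. I fix the convention: unless something else is named, an energy here is an electronic energy at ωB97M-V/def2-TZVP on geometries from B3LYP-D3(BJ)/def2-SVP in the gas phase, and a barrier is counted from the separated molecules. Each path starts from the same two molecules. In the calculation, from the substituted carbon at ketene carbon path to the substituted carbon at acyl oxygen path the barrier in electronic energy above the separated molecules at ωB97M-V/def2-TZVP//B3LYP-D3(BJ)/def2-SVP in the gas phase goes down by 4.5 kcal/mol, from 27.1 kcal/mol to 22.6 kcal/mol. The substituted carbon at acyl oxygen path is favoured over the substituted carbon at ketene carbon path, of the paths computed.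

What about the two products? As computed, the reaction energy in electronic energy between the separate, relaxed molecules of the two sides at ωB97M-V/def2-TZVP//B3LYP-D3(BJ)/def2-SVP in the gas phase on the substituted carbon at acyl oxygen path, -59.6 kcal/mol, is lower than that on the substituted carbon at ketene carbon path, -57.5 kcal/mol.

What separates the two transition states? I look at the carbons of the triple bond. The optimised structures have C10 with a charge of 0.14 e at the transition state of the substituted carbon at acyl oxygen path and C8 with a charge of -0.26 e. The rival has C8 with a charge of -0.07 e at the transition state of the substituted carbon at ketene carbon path and C10 with a charge of -0.07 e. I turn to the ketene molecule. At its acyl oxygen, the charge on O1 at the transition state of the substituted carbon at ketene carbon path, -0.44 e, is more positive than that at the transition state of the substituted carbon at acyl oxygen path, -0.47 e. At its ketene carbon, the charge on C2 at the transition state of the substituted carbon at ketene carbon path, 0.42 e, and that at the transition state of the substituted carbon at acyl oxygen path, 0.42 e, are about the same.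

One check remains: the two barriers on the level used for the geometries. The barrier in electronic energy above the separated molecules at B3LYP-D3(BJ)/def2-SVP in the gas phase on the substituted carbon at ketene carbon path, 20.2 kcal/mol, is higher than that on the substituted carbon at acyl oxygen path, 16.2 kcal/mol.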